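`CC[S+:7]([CH-:2]C)[CH2:1][CH3:6]>>CC[S:7][CH2:2]C.[CH2:1]=[CH2:6]`

`CC[S+:7]([CH2:1][CH3:6])[CH-:2]C#N>>[CH2:6]=[CH2:1].CC[S:7][CH2:2]C#N`

Read from left to right, both reactions drawn here are of one class: each is an alpha',beta elimination of a free sulfonium ylide over five centres, the ylide carbon taking the beta hydrogen, giving an alkene and a sulfide.

What stays the same in both reactions: the reactant is a sulfonium ylide, with S7 positive and bonded to three carbons. These are a spectator ethyl group, a second ethyl group made up of C1 and C6, and the negative ylide carbon C2. H6 is bonded to C6. The bonds that change are the same in both: H6-C2 forms, H6-C6 breaks, C1-S7 breaks, and C6-C1 rises to a double bond. The one group that differs stands directly on C2, an atom that gains a bond: the methyl member has a methyl group there, the cyano member a cyano group. Both reactions give ethene from C1 and C6. The other product is a neutral sulfide: diethyl sulfide for the methyl member, and for the cyano member the sulfide with an ethyl group and a cyanomethyl group on S7.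

For either member a barrier is the height above the reactant at its lowest located minimum; the geometries come from the gas phase for both media; all barriers here are electronic energies from one level, B3LYP-D3(BJ)/def2-SVP; a gap is called only where it is larger than 1.0 kcal/mol.

The barriers in the gas phase are 10.3 kcal/mol for the methyl member and 19.4 kcal/mol for the cyano member; between the two lies a gap of 9.1 kcal/mol, the methyl member being the lower.

In a conductor-like polarizable continuum model of toluene, the methyl member has a barrier of 10.8 kcal/mol and the cyano member one of 21.3 kcal/mol: the methyl member has the lower barrier, by 10.5 kcal/mol.

Between the gas phase and the conductor-like model of toluene the two barriers move by +0.5 kcal/mol (the methyl member) and +1.9 kcal/mol (the cyano member); with its sign, as the cyano member's barrier less the methyl member's, the gap reads +9.1 kcal/mol and then +10.5 kcal/mol: a move of 1.4 kcal/mol.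

Taking the counted pairs of the class together, 51 pairs of 49 reactions, by size, the median move is 0.6 kcal/mol for a barrier and 0.1 kcal/mol for a gap, and eight gaps of ten move by 0.5 kcal/mol or less; where the gap is called in the gas phase, in 17 pairs, the order holds in the conductor-like model of toluene in 15, turns in none and is too close to call in 2; this pair is among those counted.

As for a further pair of this class, take the gap in the gas phase as the estimate of the gap in the conductor-like model of toluene, usually to within 0.5 kcal/mol; against a gap's 0.1 kcal/mol, a barrier's own median move is 0.6 kcal/mol: twice as much or more; these numbers are on the change of medium alone, not on how true the continuum model is.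

Here the gap moves by 1.4 kcal/mol, which is beyond the allowance of 0.5 kcal/mol; the pair's order holds: the methyl member has the lower barrier in the gas phase and in the conductor-like model of toluene.

How often such an estimate holds was counted on some computed cases of the class; for further cases it may hold less often.

With the geometries unchanged, a better level, ωB97M-V/def2-TZVP, gives gas-phase barriers of 19.0 kcal/mol for the methyl member and 29.6 kcal/mol for the cyano member.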